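How high is the barrier here? Turn to the drawing and start reading.

`C1OC(=O)C2[C@@H](C1)[C@H]([C@@H](OC=2)[O:7][C@H:11]1[C@@H:5]([C@H:10]([C@@H:2]([C@H:12]([O:3]1)[CH2:4]OC(=O)C)[OH:1])[O:6]C(=O)C)[O:9][C:8](C)=O)C=C`

You see a fused lactone bearing a vinyl group, tied through O7 to a sugar ring. The moving part is the chain C11-C5-C10-C2-C12-O3, and O3 bonds back to C11 to complete that ring. Read around it: C11 holds O7 and O3 as an acetal centre, C5 and C10 carry acetates through O9 and O6, C2 carries the free hydroxyl O1, and C12 carries the C4 arm with its acetate.

The step is a tetrahydropyran ring passing out of its chair.

Where does the ring begin? O7 on C11 is equatorial, O9 on C5 is equatorial, O6 on C10 is equatorial, O1 on C2 is equatorial and C4 on C12 is equatorial in the starting chair. Where do the numbers come from?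

The source of the coordinates and energies is a neural network potential, OrbMol v2.

A forecaster looked at this drawing and judged the starting chair very comfortable, with every substituent well placed, so that any departure carried a real cost. The forecaster reasoned that the ring had to pass through a half-chair-like or envelope geometry that eclipsed bonds around C5-C10 and C10-C2, and that substituents on every ring carbon made this eclipsing worse than in bare tetrahydropyran. The gauche neighbours O9, O6 and O1 were thought to be squeezed as well, with the acetates on O9 and O6 adding crowding, and this pointed to a substantial barrier. The twist-boat end was judged clearly above the chair, yet by less than the barrier, as a skew form could keep the C4 arm and the O7 aglycone roughly pseudo-equatorial. Two offsets entered the reckoning: O7 moving toward a pseudo-axial position at the acetal centre C11 was thought to improve its lone-pair overlap with O3, and the free hydroxyl O1 might gain or lose a hydrogen bond to a nearby carbonyl, which the forecaster treated as roughly neutral to mildly helpful. On balance the forecaster placed the end well above the start, though below the top of the barrier.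

Now turn to the calculation.

The potential approximates ωB97M-V with def2-TZVPD.

What happens to the ring? A chair stands at the start and a boat-like form at the end. In the chair the total pucker of the ring is 0.57 Å, at the transition state 0.55 Å, in the boat-like form 0.74 Å. A turn about C5-O9 comes with the motion.

Now for the energies.

Gas-phase electronic energy is meant, measured from the first minimum.

The path out of the chair crosses an 8.0 kcal/mol barrier.

The path was followed from one initial conformer.

The guess for the barrier, 10.5 kcal/mol, proved 2.5 kcal/mol too high. And where does the ring come to rest? The second minimum sits 2.6 kcal/mol above the first. The forecast of 5.0 kcal/mol for the end minus the start ended up 2.4 kcal/mol too high. From there, the ring faces a return barrier of 5.4 kcal/mol.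

Keep the scope of this result in view.

Other ways out of this chair, and the other chair, were not computed.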